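What has to be made and broken when `CO/[C:8]([CH:6]=[CH2:2])=[CH:3]/[CH:1]=[C:4]=O>>CO[C:8]1=[CH:6][CH2:2][C:4](=O)[CH:1]=[CH:3]1` runs, and how high is its barrier?

As drawn, from left to right, this step is a six-electron ring closure of a dienylketene to a cyclohexa-2,4-dienone.

The one bond to be made is C4-C2, and no bond has to be broken. In the reactant, C4 is the ketene carbon, doubly bonded to oxygen and to C1. C1 is singly bonded to C3, which is doubly bonded to C8. C8 bears the methoxy group and a vinyl group, C6 doubly bonded to its methylene end C2. C4-C1 drops to a single bond, C3-C8 drops to a single bond, and C6-C2 drops to a single bond. C1-C3 rises to a double bond, and C8-C6 rises to a double bond. The product `CO[C:8]1=[CH:6][CH2:2][C:4](=O)[CH:1]=[CH:3]1` has a new six-membered ring of carbons, with a ketone at C4 and a methylene at C2.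

Geometries from B3LYP-D3(BJ)/def2-SVP; on them electronic energies in the gas phase, barriers from the reactant at its lowest located minimum. 15.1 kcal/mol at B3LYP/def2-SVP, 13.2 kcal/mol at B3LYP-D3(BJ)/def2-SVP: this step's barrier moves by -1.9 kcal/mol between the two. Among the 115 steps of its class computed alike the median move is -2.0 kcal/mol; between -3.6 kcal/mol and -1.0 kcal/mol lie eight of ten: this step lies inside that span. The barrier at B3LYP-D3(BJ)/def2-SVP of a next step computed alike is estimated by its barrier at B3LYP/def2-SVP with the class's median added, give or take 1.6 kcal/mol: the sum lay that near in eight of ten or more of the steps counted. This step's own barriers, 15.1 kcal/mol at B3LYP/def2-SVP and 13.2 kcal/mol at B3LYP-D3(BJ)/def2-SVP, differ by 1.9 kcal/mol; once the median is added the distance is 0.1 kcal/mol (the sum: 13.1 kcal/mol): within the allowance. This step is one of the 115 steps counted.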